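Student: What has to happen to the bonds in `CCC(=O)[C:7]1=[CH:2][C:4](=O)[CH2:3]1>>CCC(=O)[C:7]([CH:2]=[C:4]=O)=[CH2:3]`?

Tutor: One bond has to break, C4-C3, and every other change is a change of order between atoms that are already joined. The step drawn here, read from left to right, is an electrocyclic ring opening of a cyclobutenone to a vinylketene. Start with the reactant, `CCC(=O)[C:7]1=[CH:2][C:4](=O)[CH2:3]1`, whose four-membered ring runs through C7, C2, C4 and C3. The ring double bond lies between C7 and C2, and C4 is a ring carbonyl carbon, bearing its oxygen as a ketone. C3 is the ring methylene carbon, with two hydrogens, and C2 carries one hydrogen. C7 carries the propanoyl group, whose own carbonyl carbon is bonded straight to this ring atom. Now the product, `[CH2:3]=[C:7]([CH:2]=[C:4]=O)C(=O)CC`, which is an open chain with a ketene end. C4-C3 is lost, and the ring opens. C4-C2 rises to a double bond, and C2, C4 and the oxygen form the ketene unit. C2-C7 drops to a single bond. C7-C3 rises to a double bond, and C3 is a methylene end on C7.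

The class is one in which one molecule becomes another; geometries, harmonic frequencies and energies are all computed at B3LYP-D3(BJ)/def2-SVP in the gas phase; both reaction energies are differences between the reactant and the product, each at its lowest located minimum, product side less reactant side; each species counts as an ideal gas at 1 atm, 298.15 K. This step's reaction energy is -9.3 kcal/mol in electronic energy and -9.4 kcal/mol in free energy: a correction of -0.1 kcal/mol. This correction is made of -0.2 kcal/mol in zero-point energy and thermal enthalpy and +0.1 kcal/mol in the entropy term. Over 14,077 computed steps of every class in which one molecule becomes another (up to 26 non-hydrogen atoms), the corrections centre on a median of 0.0 kcal/mol, with four in five between -1.7 kcal/mol and +2.8 kcal/mol; for a step whose class is not counted, that gives: the electronic reaction energy as it stands, margin 2.8 kcal/mol. In this one class 919 steps are counted: median correction -1.8 kcal/mol, four fifths of them between -2.7 kcal/mol and -0.9 kcal/mol; this step's own correction lies over that range. With the class known, take 1.8 kcal/mol off a further step's electronic reaction energy to get the one in free energy, with a margin of 0.9 kcal/mol (how far that range reaches from its median); the margins told here describe the correction's spread, not the reaction energy's accuracy. This step by the coarser rule: -9.3 kcal/mol unchanged, against -9.4 kcal/mol from the calculation, a gap of 0.1 kcal/mol, inside that rule's margin of 2.8 kcal/mol. With the class known, -9.3 kcal/mol less 1.8 kcal/mol comes to -11.1 kcal/mol, which leaves 1.7 kcal/mol to the computed -9.4 kcal/mol, outside the class's margin of 0.9 kcal/mol; here the coarser rule comes nearer.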